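Start with what sits on and next to the reacting atoms in `C[C:5]#[N+:8][O-:1].CC[C:4]#[C:3]C(=O)OC>>CC[c:4]1[c:5](C)[n:8][o:1][c:3]1C(=O)OC`. As drawn, from left to right, this step is a 1,3-dipolar cycloaddition of a nitrile oxide to an alkyne. In `C[C:5]#[N+:8][O-:1]` a methyl group sits on C5, and a triple bond joins C5 to N8. N8 carries a positive formal charge and is singly bonded to O1, which carries a negative formal charge and has no other neighbour. The three atoms C5, N8 and O1 make a chain, with C5 and O1 at its ends. In `CC[C:4]#[C:3]C(=O)OC` a triple bond joins C4 and C3, and neither of these carbons bears a hydrogen. C4 bears an ethyl group, attached through its methylene carbon. C3 bears a methyl ester group, attached through its carbonyl carbon. The two ends of the chain meet the two carbons of the triple bond: the new bond C5-C4 forms at the ethyl-bearing carbon, and the new bond O1-C3 forms at the ester-bearing carbon. The triple bond C4-C3 drops to a double bond, and the triple bond C5-N8 drops to a double bond. At the saddle point of the calculation, the reacting atoms C5, C4, C3, O1 and N8 form a ring of five atoms. The product `CC[c:4]1[c:5](C)[n:8][o:1][c:3]1C(=O)OC` is a neutral five-membered ring, new in this molecule, in which C5 bears the methyl group, C4 the ethyl group and C3 the methyl ester group, while N8 and O1 bear no substituent.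

Gas phase, electronic energies, barriers from the separated molecules; the geometries come from B3LYP-D3(BJ)/def2-SVP. Between B3LYP-D3(BJ)/def2-SVP and B3LYP-D3(BJ)/def2-TZVP this step's barrier moves by +2.5 kcal/mol: from 11.4 kcal/mol to 13.9 kcal/mol. For that change the class's median is +2.8 kcal/mol over 111 steps computed alike; eight of ten lie between +2.2 kcal/mol and +3.8 kcal/mol; this step lies inside that span. For a next step of this class computed alike: add the class's median to the barrier at B3LYP-D3(BJ)/def2-SVP and allow for 1.0 kcal/mol: in eight of ten or more of these steps the sum lay that near the barrier at B3LYP-D3(BJ)/def2-TZVP. On this step itself 11.4 kcal/mol with the median added gives 14.2 kcal/mol, 0.3 kcal/mol from the 13.9 kcal/mol at B3LYP-D3(BJ)/def2-TZVP: within that allowance; with nothing added the two barriers lie 2.5 kcal/mol apart; this step is itself among the 111 steps counted.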